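`[CH:3]#[N+:1][NH-:9].Fc1c(F)c(F)c([C:7]#[CH:8])c(F)c1F>>Fc1c(F)c(F)c(-[c:7]2[cH:3][n:1][nH:9][cH:8]2)c(F)c1F`

`[CH:3]#[N+:1][NH-:9].c1coc([C:7]#[CH:8])n1>>c1coc(-[c:7]2[cH:3][n:1][nH:9][cH:8]2)n1`

Each of the two reactions drawn here, read from left to right, is a 1,3-dipolar cycloaddition of a nitrile imine to an alkyne.

One group separates the pentafluorophenyl member from the oxazol-2-yl member: the substituent on C7 of the alkyne. In the pentafluorophenyl member that substituent is a benzene ring carrying five fluorine atoms, joined to C7 through its one carbon that bears no fluorine. In the oxazol-2-yl member it is an oxazole ring, joined to C7 through the ring carbon that stands between the ring oxygen and the ring nitrogen. The rest of the drawing is shared. The partner of each alkyne is the parent nitrile imine, a chain of three atoms: C3 carries one hydrogen and a triple bond to N1, N1 carries the formal positive charge, and N9 carries one hydrogen and the formal negative charge. Each alkyne is terminal, with the triple bond C7-C8 and a hydrogen on C8. Two bonds form in each reaction, C3-C7 and N9-C8, and no drawn bond breaks. The changed group sits directly on an atom that gains a bond: C7, one end of the new bond C3-C7, and it stands next to C8, the alkyne end of the new bond N9-C8. The products are pyrazoles, each with a ring of five atoms running C7, C3, N1, N9, C8, with the hydrogen on N9 and the changed group on C7.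

The geometries come from the gas phase for both media; the numbers compared are electronic energies at B3LYP-D3(BJ)/def2-SVP; for either member a barrier is the height above the separated molecules; gaps of 1.0 kcal/mol or less are left uncalled.

The pentafluorophenyl member comes to a barrier of 5.2 kcal/mol in the gas phase, the oxazol-2-yl member to one of 2.4 kcal/mol; the gap is 2.8 kcal/mol, and the lower barrier is the oxazol-2-yl member's.

The pentafluorophenyl member's barrier stands at 7.4 kcal/mol and the oxazol-2-yl member's at 5.6 kcal/mol in a conductor-like polarizable continuum model of acetonitrile: the oxazol-2-yl member has the lower barrier, by 1.8 kcal/mol.

Between the gas phase and the conductor-like model of acetonitrile the two barriers move by +2.2 kcal/mol (the pentafluorophenyl member) and +3.2 kcal/mol (the oxazol-2-yl member); with its sign, as the oxazol-2-yl member's barrier less the pentafluorophenyl member's, the gap reads -2.8 kcal/mol and then -1.8 kcal/mol: a move of 1.0 kcal/mol.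

Over 107 counted pairs, made of 111 reactions of this class, a gap moves by 0.3 kcal/mol in the median where a barrier moves by 2.2 kcal/mol (sizes alone), and by 0.8 kcal/mol or less in eight pairs of ten; the order that is called in the gas phase, in 50 pairs, stands in the conductor-like model of acetonitrile in 43, is turned round in none and is too close to call in 7; this pair is among those counted.

When a further pair of the class is taken up, the gap in the conductor-like model of acetonitrile is estimated as the gap in the gas phase, plus or minus 0.8 kcal/mol in eight cases of ten; a barrier by itself moves by 2.2 kcal/mol in the median, at least twice as far as a gap (0.3 kcal/mol); what is counted is what the change of medium does to a pair's gap, not the error of the continuum model.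

Worked on this pair: a move of 1.0 kcal/mol, beyond the allowance of 0.8 kcal/mol; the order of the two holds, with the oxazol-2-yl member the lower in the gas phase as in the conductor-like model of acetonitrile.

How often such an estimate holds was counted on some computed cases of the class; for further cases it may hold less often.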